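The methyl member: `C[N-:1][N+:8]#[C:6]C(F)(F)F.C/[CH:9]=[CH:3]/C>>C[N:1]1[N:8]=[C:6](C(F)(F)F)[C@@H:9](C)[C@@H:3]1C`. The formyl member: `C[N-:1][N+:8]#[C:6]C(F)(F)F.C/[CH:3]=[CH:9]/C=O>>C[N:1]1[N:8]=[C:6](C(F)(F)F)[C@@H:9](C=O)[C@@H:3]1C`. Taken from left to right as drawn, the one reaction is a 1,3-dipolar cycloaddition of a nitrile imine to an alkene and so is the other.

The single change between the two members is the group on C9: a methyl group in the methyl member, a formyl group in the formyl member. On the left-hand side of each reaction stand two separate molecules. One is the same in both members: a chain of N1, N8 and C6 with a methyl group on N1, a trifluoromethyl group on C6, a formal negative charge on N1, a formal positive charge on N8 and a triple bond C6-N8. The other is an alkene with a double bond C9-C3 and a methyl group on C3, and C9 carries the changed group. On the right-hand side stands one molecule with a five-membered ring of N1, N8, C6, C9 and C3, and the formal charges are gone. That ring has two new bonds, C6-C9 and N1-C3. C6-N8 is a double bond there, and C9-C3 drops to a single bond. No bond between two atoms is gone altogether. The changed group stands directly on C9 on both sides, an atom whose bonds change: at one end of the double bond on the left, and on the ring carbon between C6 and C3 on the right.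

Lower means more negative or less positive, and a lower member is named only where the two differ by more than 1.0 kcal/mol; reactants and products keep the structures optimised at B3LYP-D3(BJ)/def2-SVP, at whichever level their energy is computed; for both members the reaction energy is taken between the separate, relaxed molecules of the two sides, right-hand side less left-hand side; what is compared throughout is the electronic reaction energy in the gas phase. At B3LYP-D3(BJ)/def2-SVP the methyl member shows a reaction energy of -71.1 kcal/mol, the formyl member one of -66.1 kcal/mol: a difference of 5.0 kcal/mol, and the methyl member lies lower. The methyl member's reaction energy at ωB97M-V/def2-TZVP amounts to -75.4 kcal/mol, the formyl member's to -69.8 kcal/mol; the methyl member's reaction energy is the lower of the two, by 5.6 kcal/mol. Run the formyl member's reaction forwards and the methyl member's backwards, on paper: the energy of that exchange is the formyl member's reaction energy less the methyl member's. The shifts from B3LYP-D3(BJ)/def2-SVP to ωB97M-V/def2-TZVP are -4.3 kcal/mol (the methyl member) and -3.7 kcal/mol (the formyl member); with its sign, the difference is +5.0 kcal/mol before and +5.6 kcal/mol after the change, 0.6 kcal/mol apart. From 178 reactions of this class 149 pairs were formed and counted: the median shift of a reaction energy is 5.2 kcal/mol in size, the median change of a difference 0.6 kcal/mol; eight in ten differences change by 1.0 kcal/mol or less; of 101 pairs with a lower member at B3LYP-D3(BJ)/def2-SVP, that member is still the lower at ωB97M-V/def2-TZVP in 83, the other one in 3, and the call is too close in 15; this pair was itself counted. If the pair is a new one of this class, carry the difference at B3LYP-D3(BJ)/def2-SVP over unchanged; eight times out of ten the difference at ωB97M-V/def2-TZVP lies within 1.0 kcal/mol of that; in 83 of the 101 ranked pairs the lower member stays the same; single reaction energies are shifted at least twice as much, 5.2 kcal/mol against 0.6 kcal/mol in the median; the accuracy of either level is not what these counts test. In this pair the difference changes by 0.6 kcal/mol, within the rule's 1.0 kcal/mol; and the methyl member keeps the lower reaction energy from B3LYP-D3(BJ)/def2-SVP to ωB97M-V/def2-TZVP.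

How often such an estimate holds was counted on some computed cases of the class; for further cases it may hold less often.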